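The first thought on seeing `C[C:11]1=[CH:9][CH2:3][C:8](OC(F)(F)F)=[CH:10][CH2:5]1>>C[c:11]1[cH:9][cH:3][c:8](OC(F)(F)F)[cH:10][cH:5]1.[H][H]` goes straight to the two methylene carbons of the ring, each of which must give up a hydrogen. The step drawn here, read from left to right, is a loss of dihydrogen from a cyclohexa-1,4-diene to an arene. The forecaster pictured one cyclic transition state for the whole change. The forecaster reasoned that the climb would come from stretching two carbon-hydrogen bonds at once across a wide separation, and mistook them for strong ones, though they are doubly allylic and weak for their kind. The methyl group stands on C11 and the trifluoromethoxy group on C8. The forecaster judged both groups too remote to act except through the pi system. Their effects should be small and should largely cancel. The forecaster expected a barrier close to that of the parent ring and perhaps slightly below it. For the geometry, the forecaster expected a nearly symmetric transition state, since it judged the two breaking bonds equivalent apart from the substituents. Each carbon-hydrogen bond should be stretched well beyond its normal length, and the forming H3-H5 bond should still be somewhat longer than in free dihydrogen. The forecaster reasoned that bond breaking and bond making would stand at about equal stages, and it concluded that the transition state would be central.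

The height of the climb needs a convention: barriers are counted from the minimum at the reactant end of the path; unless something else is named they are given in electronic energy, in the gas phase, at B3LYP-D3(BJ)/def2-SVP. The calculation gives a barrier of 49.1 kcal/mol in electronic energy above the minimum at the reactant end of the path at B3LYP-D3(BJ)/def2-SVP in the gas phase. The blind forecast of 41.0 kcal/mol for the barrier in electronic energy above the minimum at the reactant end of the path at B3LYP-D3(BJ)/def2-SVP in the gas phase came out 8.1 kcal/mol too low. The energy balance of the step comes out as a reaction energy of 0.5 kcal/mol in electronic energy between the minima at the two ends of the path at B3LYP-D3(BJ)/def2-SVP in the gas phase.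

The geometry of the climb comes next. The path has a single stage, and its saddle point carries a single imaginary frequency of 1471i cm-1. H3-H5 makes up 48% of the stretching of the three forming and breaking bonds in the imaginary mode, H3-C3 makes up 25% of the stretching of the three forming and breaking bonds in the imaginary mode, and C5-H5 makes up 26% of the stretching of the three forming and breaking bonds in the imaginary mode. The two carbon-hydrogen bonds start out with H3-C3 at 1.11 Å at the reactant end of the path and C5-H5 at 1.11 Å. At the saddle point the optimised structure has C5-H5 at 1.50 Å at the transition state. The forecast of 1.45 Å for C5-H5 came out 0.05 Å too short, which counts as a hit. For the other methylene carbon the same structure has H3-C3 at 1.51 Å. The forming bond appears in this geometry with H3-H5 at 1.04 Å. The forecast of 1.02 Å for H3-H5 came out 0.02 Å too short, which counts as a hit. The path ends with H3-H5 at 0.76 Å at the product end of the path.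

A measure for the bonds is needed at this point: the bond orders are of Wiberg's kind, in the IAO basis and the charges are IAO charges. As drawn, C9-C11 and C10-C8 are double bonds in the reactant, and the four ring bonds to C3 and C5 are single. The two drawn double bonds appear at the saddle point as C9-C11 with a bond order of 1.67 at the transition state and C10-C8 with a bond order of 1.63. The ring bonds at C3 stand as C3-C9 with a bond order of 1.19 and C3-C8 with a bond order of 1.17. Those at C5 stand as C11-C5 with a bond order of 1.16 and C5-C10 with a bond order of 1.19.

The atoms that lose their bonds carry charges as well. The two departing hydrogens start with 0.14 e on H3 at the reactant end of the path and 0.13 e on H5. The saddle point has 0.04 e on H3 at the transition state and 0.03 e on H5. The methylene carbons start with -0.25 e on C3 at the reactant end of the path and -0.24 e on C5. The saddle point has -0.17 e on C3 at the transition state and -0.15 e on C5.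

The three bonds that form or break remain to be placed on the way from reactant to products. The saddle point has H3-H5 with a bond order of 0.43, H3-C3 with a bond order of 0.46 and C5-H5 with a bond order of 0.46. H3-H5 stands at 42% of its change in bond order, H3-C3 stands at 50% of its change in bond order, and C5-H5 stands at 50% of its change in bond order. Along the path H3-C3 and C5-H5 change together. On average the three forming and breaking bonds stand at 48% of their change in bond order at the transition state, with a synchronicity of 0.95 at the transition state. The blind forecast that the transition state would be central holds: this is a central transition state.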